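Question: how does the step `C[n:2]1[n:5][n:9][c:4](CC2CCCC2)[n:1]1>>C[N-:2][N+:1]#[C:4]CC1CCCC1.[N:5]#[N:9]` run, from the bonds that change to the height of its barrier?

A methyl group sits on N2 and a cyclopentylmethyl group sits on C4, and no other substituent is drawn on the ring. The atom joined to C4 is the methylene carbon of that group, and the cyclopentane ring hangs from that carbon. Both groups stay on their atoms through the step, and none of their own bonds stands among those that change. The ring has five atoms, four of them nitrogen. N1 stands between the two substituted atoms, bonded to both N2 and C4, while the neighbours N5 and N9 carry no group at all. C4 is bonded to N9 and N2 to N5, and these two ring bonds, C4-N9 and N2-N5, break. What leaves is the pair N5 and N9, drawn as `N#N`. What stays is the open chain `C[N-:2][N+:1]#[C:4]CC1CCCC1`, with a formal negative charge on N2, a formal positive charge on N1 and a triple bond between N1 and C4. The step drawn here, read from left to right, is a loss of dinitrogen from a 2,5-disubstituted tetrazole to a nitrile imine.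

From these structures the forecaster reasoned that the ring would start out with considerable stabilisation. The products would be an energetic dipole beside a very stable diatomic, so the step should be uphill in electronic energy. An uphill fragmentation of this ring should have a late transition state. Both breaking bonds should be substantially stretched there, and the N5-N9 distance should be close to its final value. The forecaster guessed a value for the barrier from this reasoning. No new bond would form between fragments, so the forecaster pictured one transition state and one continuous stage with no intermediate. The forecaster argued that C4-N9 would be weaker and longer than N2-N5. It reasoned that the cyclopentylmethyl group would help stabilise positive character on C4 as that bond loosened. It thought that the methyl group would support negative charge on N2 only after N2-N5 had largely gone. The forecaster concluded that C4-N9 should lead and that N2-N5 should follow.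

Now the path. Energies are given in electronic energy at B3LYP-D3(BJ)/def2-SVP in the gas phase, unless something else is named, and a barrier is counted from the minimum at the reactant end of the path. By bond order is meant the Wiberg bond order in the IAO basis, by charge the IAO charge.

The atoms to watch are those of the two breaking ring bonds, C4-N9 and N2-N5, and the quantities to read are their lengths and bond orders, with the energy beside them. 1% into the stretch of the path in which the bonds change, the electronic energy at B3LYP-D3(BJ)/def2-SVP in the gas phase stands at 8.6 kcal/mol above the minimum at the reactant end of the path; C4-N9 is 1.37 Å long (bond order 1.29), N2-N5 is 1.42 Å long (1.20).

Where on this stretch does the saddle point stand? The transition state lies at 56% of the stretch of the path in which the bonds change. On the position of the saddle point, the blind forecast that the transition state would be late holds: judged by how far the bond changes have come, the transition state is late.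

How high does the saddle point stand above the tetrazole end of the path? The calculation arrives at a barrier in electronic energy above the minimum at the reactant end of the path at B3LYP-D3(BJ)/def2-SVP in the gas phase that comes to 43.3 kcal/mol. Beside that figure stands a barrier in electronic energy above the minimum at the reactant end of the path at ωB97M-V/def2-TZVP//B3LYP-D3(BJ)/def2-SVP in the gas phase that comes to 50.3 kcal/mol. The blind forecast of 42.0 kcal/mol for the barrier in electronic energy above the minimum at the reactant end of the path at B3LYP-D3(BJ)/def2-SVP in the gas phase lies 1.3 kcal/mol under the calculated value and counts as a hit.

Turning to the sequence of the two breaking bonds: the blind forecast that C4-N9 would change before N2-N5 along the path has the numbers leaning against it: they put N2-N5 ahead, though not by enough on every measure for a firm call.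

What do these two ring bonds look like on the far side of the saddle point? 74% into the stretch of the path in which the bonds change, the electronic energy at B3LYP-D3(BJ)/def2-SVP in the gas phase stands at 38.6 kcal/mol above the minimum at the reactant end of the path; C4-N9 is 2.12 Å long (bond order 0.22), N2-N5 is 2.29 Å long (0.18). The guess that C4-N9 would be the weaker and longer bond is wrong at both points shown, where N2-N5 is longer and has the lower bond order. The point at 74% of that stretch is not the path's end: its energy stands 14.7 kcal/mol above the minimum at the product end of the path. The step carries a 23.9 kcal/mol reaction energy in electronic energy between the minima at the two ends of the path at B3LYP-D3(BJ)/def2-SVP in the gas phase. The blind forecast that the path would run in one stage holds: the path runs in one stage.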